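The ring of reacting atoms at the saddle point of `CS[C:1]([O:9][CH2:8][CH3:6])=[S:7]>>[CH2:6]=[CH2:8].CS[C:1](=[O:9])[SH:7]` has six members, taken in turn: H6, C6, C8, O9, C1 and S7. The step drawn here, read from left to right, is a Chugaev elimination.

The reactant `[CH3:6][CH2:8][O:9][C:1](=[S:7])SC` is built around C1, a carbon that bears three heteroatoms and no hydrogen: S7 by a double bond, O9 by a single bond, and the sulfur of a methylthio group by a single bond. That methylthio group stands outside the set of reacting atoms and keeps its bonds on both sides of the arrow. O9 carries an ethyl group. The methylene carbon C8 of this group is bonded to O9 and bears two hydrogens; the methyl carbon C6 bears three hydrogens, and H6 is one of them. The two other hydrogens on C6 and the two on C8 keep their bonds. S7 bears no hydrogen in the reactant.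

Two bonds break: H6-C6 and C8-O9. One bond forms: H6-S7. Three further bonds change their order: C6-C8 rises to a double bond, O9-C1 rises to a double bond, and C1-S7 drops to a single bond. The break at C8-O9 separates the two carbons of the ethyl group from the rest of the molecule, and one molecule gives two. The first product is ethene `[CH2:6]=[CH2:8]`, with a new double bond between C6 and C8, each of which now bears two hydrogens. The second product is `CS[C:1](=[O:9])[SH:7]`, in which C1 bears a double bond to O9 and S7 bears the former H6.

Counted from the reactant at its lowest located minimum; in this class one molecule passes through the saddle point; all at B3LYP-D3(BJ)/def2-SVP in the gas phase, the geometries and harmonic frequencies too. Added here is the change in zero-point energy, the energy that a molecule's vibrations keep even at absolute zero. In electronic energy 40.0 kcal/mol, with zero-point energy 35.3 kcal/mol: this reaction's correction comes to -4.7 kcal/mol. Over 109 counted reactions of the class: a median of -4.5 kcal/mol, -5.2 kcal/mol to -3.6 kcal/mol for four in five. Among these reactions a correction of -4.5 kcal/mol brought the electronic barrier to the one with zero-point energy, within a margin of 0.9 kcal/mol, in at least four cases in five. Here: 35.5 kcal/mol with the median correction, 35.3 kcal/mol by the calculation: 0.2 kcal/mol apart, inside the margin.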